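Look at what sits on and next to the reacting atoms in `COC[C@H:8]([C:4](C)=[O:9])[Si:1](C)(C)C>>COC/[CH:8]=[C:4](\C)[O:9][Si:1](C)(C)C`. The step drawn here, read from left to right, is a 1,3-shift of a silyl group from carbon to oxygen.

Take the left side of the arrow. What does C8 carry? It has four different partners: a hydrogen, a methoxymethyl group, the silicon Si1 and the carbonyl carbon C4. C8 is therefore a stereocentre, and it is drawn with one defined configuration. And Si1? Besides C8, it bears three methyl groups, which makes it a trimethylsilyl group. Next to C8, you find C4, which carries a methyl group and a double bond to O9. The molecule is thus a ketone with a trimethylsilyl group on the carbon beside its carbonyl carbon. The methoxymethyl group has a methylene carbon joined to C8, then an ether oxygen, then a methyl group, and you will find none of its bonds among those that change.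

Which bonds do change? There are four, all among Si1, C8, C4 and O9. Si1-O9 forms, a new bond between the silicon and the carbonyl oxygen. Si1-C8 breaks, and C8 loses its silicon. C8-C4 rises to a double bond. C4-O9 drops to a single bond.

What do you have on the right of the arrow? It is a silyl enol ether. O9 now bears the trimethylsilyl group, C4 bears O9 and its methyl group, and C8, with its double bond to C4, is a stereocentre no longer.

Both barriers are electronic energies in the gas phase, counted from the reactant at its lowest located minimum, on geometries from B3LYP-D3(BJ)/def2-SVP. -3.3 kcal/mol: by so much this step's barrier moves from B3LYP-D3(BJ)/def2-SVP, 33.7 kcal/mol, to ωB97M-V/def2-TZVP, 30.4 kcal/mol. The 83 steps of its class computed alike show -3.5 kcal/mol in the median for that change, eight of ten between -4.1 kcal/mol and -2.8 kcal/mol: this step lies inside that span. Add the class's median to a barrier at B3LYP-D3(BJ)/def2-SVP: in eight of ten or more of these steps the sum lay within 0.7 kcal/mol of the barrier at ωB97M-V/def2-TZVP; on a next step of the class allow for as much. For this step too the sum came within the allowance: 30.2 kcal/mol, 0.2 kcal/mol from its barrier at ωB97M-V/def2-TZVP; taken as it is, the barrier at B3LYP-D3(BJ)/def2-SVP misses that at ωB97M-V/def2-TZVP by 3.3 kcal/mol; this step is one of the 83 steps counted.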